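`CC(C)C/[CH:8]=[CH:7]/[CH2:3][SiH:6](C)C>>CC(C)C[C@H:8]([CH:7]=[CH2:3])[SiH:6](C)C`

`C[SiH:6](C)[CH2:3]/[CH:7]=[CH:8]/c1ccc(C#N)cc1>>C[SiH:6](C)[C@H:8](c1ccc(C#N)cc1)[CH:7]=[CH2:3]`

Each of the two reactions drawn here, read from left to right, is a 1,3-silyl shift of an allylsilane.

The two structures differ at one place, the group on C8: an isobutyl group in the isobutyl member, a 4-cyanophenyl group in the 4-cyanophenyl member. Each reactant is an open-chain allylsilane. Its silicon atom, Si6, carries two methyl groups and one hydrogen and is bonded to the methylene carbon C3; C3 is attached to C7, and C7 is joined to C8 by a double bond. The bond changes are the same in both members. Si6-C8 forms and Si6-C3 breaks, while C7-C8 drops to a single bond and C3-C7 rises to a double bond. The two methyl groups and the hydrogen stay on silicon as drawn. The varied group sits directly on a reacting atom. C8 is the carbon that takes up the new bond to Si6. The isobutyl group is a saturated branched chain attached through its methylene carbon. The 4-cyanophenyl group is attached through a ring carbon, with the cyano group at the opposite ring position. Each product is an isomer of its reactant, with a vinyl group ending in C3. In it, C8 is a stereocentre bearing hydrogen, Si6, C7 and the varied group.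

The barriers are given at B3LYP-D3(BJ)/def2-SVP, in the gas phase, all of them; the two barriers have the same kind of zero: the reactant at its lowest located minimum; two barriers that lie 1.0 kcal/mol or less apart count as too close to call; no structure is optimised anew for the other kind of energy: geometries and harmonic frequencies are those of B3LYP-D3(BJ)/def2-SVP; 298.15 K and 1 atm, ideal gas, are the conditions of the free energies. The isobutyl member comes to a barrier of 51.3 kcal/mol in electronic energy, the 4-cyanophenyl member to one of 46.2 kcal/mol; the 4-cyanophenyl member's is the lower by 5.1 kcal/mol. For the isobutyl member the barrier in free energy is 51.3 kcal/mol, for the 4-cyanophenyl member it is 47.2 kcal/mol; between the two lies a gap of 4.1 kcal/mol, the 4-cyanophenyl member being the lower. Going from electronic energy to free energy, the barrier of the isobutyl member moves by 0.0 kcal/mol, that of the 4-cyanophenyl member by +1.0 kcal/mol; the gap, the 4-cyanophenyl member's barrier less the isobutyl member's, goes from -5.1 kcal/mol to -4.1 kcal/mol: a move of 1.0 kcal/mol. For the 257 pairs counted in this class, which 198 reactions make up, a barrier's move has a median size of 0.4 kcal/mol, a gap's move one of 0.3 kcal/mol, and eight of ten gaps move by no more than 0.6 kcal/mol; the order that is called in electronic energy, in 166 pairs, stands in free energy in 153, is turned round in none and is too close to call in 13; this pair is one of those counted. As for a further pair of this class, the gap in electronic energy carries over to free energy as it is, within 0.6 kcal/mol in eight cases of ten; the barriers themselves move somewhat further: 0.4 kcal/mol in the median against 0.3 kcal/mol, less than twice as far; how true the harmonic treatment is lies outside these numbers. Worked on this pair: a move of 1.0 kcal/mol, beyond the allowance of 0.6 kcal/mol; the 4-cyanophenyl member has the lower barrier in electronic energy and in free energy alike: the order holds.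

How often such an estimate holds was counted on some computed cases of the class; for further cases it may hold less often.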